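For the step `N#C[C:9]#[N+:3][O-:2].C[C:8](C1CC1)=[S:1]>>C[C@@:8]1(C2CC2)[O:2][N:3]=[C:9](C#N)[S:1]1`, how high is the barrier at each level of theory applied to its saddle point, and how far does each value lie from the value at the level where the geometry was found?

The ring of atoms in which the bonds change holds C9, N3, O2, C8 and S1: at the saddle point these reacting atoms form a ring of five atoms. As drawn, from left to right, this step is a 1,3-dipolar cycloaddition of a nitrile oxide to a thiocarbonyl group. In `N#C[C:9]#[N+:3][O-:2]`, C9 carries the cyano group and is joined by a triple bond to N3, which bears the formal positive charge, and O2 on N3 bears the formal negative charge. In `C[C:8](=[S:1])C1CC1`, C8 carries a methyl group and a cyclopropyl group and is joined by a double bond to S1. Two bonds must form to reach the product: C9-S1 forms between the carbon end of one molecule and the sulfur of the other, and O2-C8 forms between the oxygen end and the thiocarbonyl carbon. S1-C8 drops to a single bond, and C9-N3 is drawn triple on the left and double on the right.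

The saddle point and the minima on both sides were optimised at B3LYP-D3(BJ)/def2-SVP in the gas phase, and every other level here is a single point on those geometries. What barrier belongs to the level of the geometry itself? What does each single point give? And what reaction energies stand beside these barriers?

What follows is electronic energy at B3LYP-D3(BJ)/def2-SVP in the gas phase, with each barrier counted from the separated molecules, wherever nothing else is named. The optimised saddle point comes with a barrier of 3.7 kcal/mol in electronic energy above the separated molecules at B3LYP-D3(BJ)/def2-SVP in the gas phase. The single points take one functional after another. The first brings a barrier of 9.8 kcal/mol in electronic energy above the separated molecules at B3LYP/6-31G(d)//B3LYP-D3(BJ)/def2-SVP in the gas phase. The second brings a barrier of 4.2 kcal/mol in electronic energy above the separated molecules at PBE0-D3(BJ)/def2-SVP//B3LYP-D3(BJ)/def2-SVP in the gas phase. The third and the fourth share a functional and differ in basis set: they bring a barrier of 7.5 kcal/mol in electronic energy above the separated molecules at M06-2X/6-31G(d)//B3LYP-D3(BJ)/def2-SVP in the gas phase and a barrier of 9.7 kcal/mol in electronic energy above the separated molecules at M06-2X/def2-TZVP//B3LYP-D3(BJ)/def2-SVP in the gas phase. The fifth brings a barrier of 9.5 kcal/mol in electronic energy above the separated molecules at ωB97X-D/def2-TZVP//B3LYP-D3(BJ)/def2-SVP in the gas phase.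

Now the reaction energies. The optimised minima come with a -34.4 kcal/mol reaction energy in electronic energy between the separate, relaxed molecules of the two sides at B3LYP-D3(BJ)/def2-SVP in the gas phase. The first two single points bring a -30.5 kcal/mol reaction energy in electronic energy between the separate, relaxed molecules of the two sides at B3LYP/6-31G(d)//B3LYP-D3(BJ)/def2-SVP in the gas phase and a -40.1 kcal/mol reaction energy in electronic energy between the separate, relaxed molecules of the two sides at PBE0-D3(BJ)/def2-SVP//B3LYP-D3(BJ)/def2-SVP in the gas phase. The third and the fourth bring a -45.7 kcal/mol reaction energy in electronic energy between the separate, relaxed molecules of the two sides at M06-2X/6-31G(d)//B3LYP-D3(BJ)/def2-SVP in the gas phase and a -41.5 kcal/mol reaction energy in electronic energy between the separate, relaxed molecules of the two sides at M06-2X/def2-TZVP//B3LYP-D3(BJ)/def2-SVP in the gas phase. The fifth brings a -38.9 kcal/mol reaction energy in electronic energy between the separate, relaxed molecules of the two sides at ωB97X-D/def2-TZVP//B3LYP-D3(BJ)/def2-SVP in the gas phase.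

What remains is the second half of the question, the gap between each single point and the level of the geometry, taken in the order used above. For the first single point, in electronic energy in the gas phase, the change from B3LYP-D3(BJ)/def2-SVP to B3LYP/6-31G(d)//B3LYP-D3(BJ)/def2-SVP raises the barrier, counted from the separated molecules, by 6.1 kcal/mol. For the second, in electronic energy in the gas phase, the change from B3LYP-D3(BJ)/def2-SVP to PBE0-D3(BJ)/def2-SVP//B3LYP-D3(BJ)/def2-SVP moves the barrier, counted from the separated molecules, by 0.5 kcal/mol: the two values count as about the same. For the third, in electronic energy in the gas phase, the change from B3LYP-D3(BJ)/def2-SVP to M06-2X/6-31G(d)//B3LYP-D3(BJ)/def2-SVP raises the barrier, counted from the separated molecules, by 3.8 kcal/mol. For the fourth, in electronic energy in the gas phase, the change from B3LYP-D3(BJ)/def2-SVP to M06-2X/def2-TZVP//B3LYP-D3(BJ)/def2-SVP raises the barrier, counted from the separated molecules, by 6.0 kcal/mol. For the fifth, in electronic energy in the gas phase, the change from B3LYP-D3(BJ)/def2-SVP to ωB97X-D/def2-TZVP//B3LYP-D3(BJ)/def2-SVP raises the barrier, counted from the separated molecules, by 5.8 kcal/mol.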